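`c1ccc(-[n:9]2[n:8][n:2][c:5](-c3ccoc3)[n:3]2)cc1`

The bonds to look for are C5-N2 and N9-N8, in this reaction as drawn: `c1ccc(-[n:9]2[n:8][n:2][c:5](-c3ccoc3)[n:3]2)cc1>>c1ccc([N-:9][N+:3]#[C:5]c2ccoc2)cc1.[N:8]#[N:2]`. The step drawn here, read from left to right, is a loss of dinitrogen from a 2-substituted tetrazole to a nitrile imine.

On the left stands one molecule, `c1ccc(-[n:9]2[n:8][n:2][c:5](-c3ccoc3)[n:3]2)cc1`, a five-membered ring of four nitrogens and one carbon. Going round it from the nitrogen that bears the phenyl ring gives N9, N8, N2, C5 and N3, and N3 closes back onto N9. N9 carries the phenyl ring. C5 carries a furan ring, joined through a ring carbon that has no bond to the furan oxygen.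

On the right stand two molecules. One is the nitrile imine `[C:5](#[N+:3][N-:9]c1ccccc1)c1ccoc1`, an open chain that runs from the phenyl ring through N9 and N3 to C5 and on to the furan ring. N9 has a formal negative charge and N3 a formal positive charge. The other is dinitrogen, `[N:8]#[N:2]`, made up of N8 and N2.

C5-N2 breaks, and N9-N8 breaks. These are the two bonds that tie the N8 and N2 pair into the ring. No pair of atoms is bonded on the right that was unbonded on the left. C5-N3 is drawn as a triple bond in the nitrile imine, and N8-N2 is drawn as a triple bond in dinitrogen. C5 now has two neighbours, N3 and the furan carbon. N9 also has two, N3 and the phenyl carbon.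

Electronic energies in the gas phase are used throughout; the geometries come from B3LYP-D3(BJ)/def2-SVP and stay the same at both levels; by reaction energy is meant the difference between the separate, relaxed molecules of the two sides. This step's reaction energy is 21.2 kcal/mol at B3LYP-D3(BJ)/def2-SVP and 14.2 kcal/mol at B3LYP-D3(BJ)/def2-TZVP; that is a shift of -7.0 kcal/mol. Among the 274 steps counted for this class, the shift has its median at -7.1 kcal/mol; -7.6 kcal/mol to -6.4 kcal/mol holds eight of ten; this step is among those counted and lies inside that span. On a further step of the class, the estimate of the reaction energy at B3LYP-D3(BJ)/def2-TZVP is the value at B3LYP-D3(BJ)/def2-SVP less 7.1 kcal/mol, give or take 0.7 kcal/mol, that span's farthest reach from its median; that margin is on the change of level alone. Applied to this step, the rule turns 21.2 kcal/mol into 14.1 kcal/mol (less 7.1 kcal/mol); the value computed at B3LYP-D3(BJ)/def2-TZVP is 14.2 kcal/mol; the difference, 0.1 kcal/mol, is inside the margin.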